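The forecaster could see the drawn structures, the bonds that change, the level and the medium. It could see no number from the calculation, neither an energy nor a length.

What is drawn? The reaction is `C[N:1](C)[CH3:7].N=[C:4]=[C:9]=N>>[H]/N=[C:4](/[C:9](=N\[H])[CH3:7])[N:1](C)C`. Partner A is `C[N:1](C)[CH3:7]`, which bears N1 and C7, and partner B is `N=[C:4]=[C:9]=N`, which bears C4 and C9. N1 carries three methyl groups, and C7 is one of them. In partner B a chain runs from one nitrogen through C4 and C9 to the other nitrogen. The product has C7 on C9 and N1 on C4, so C7 has moved across from nitrogen to carbon. C7-C9 forms, N1-C4 forms, C7-N1 breaks and C9-C4 drops to a single bond. The reacting atoms N1, C7, C9 and C4 form a ring of four atoms at the transition state.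

What should happen on these atoms? The forecaster reasoned that the lone pair of N1 would attack C4. It pictured C7 being handed from N1 to C9 in the same concerted event.

How costly should that be? The forecaster thought a methyl carbon bridging two centres should be expensive to carry across. It thought the four-membered arrangement would force poor overlap. It expected some zwitterionic character to lower the cost somewhat. From these considerations it guessed one figure for the barrier.

What should the transition state look like? The forecaster expected the methyl to sit roughly midway between its two centres. It expected C7-N1 to be stretched and C7-C9 to be still long, and it guessed a length for each. It expected N1-C4 to be largely formed. The forecaster concluded that these features would balance out in a central transition state.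

Where does the calculation put the methyl? C7 starts on N1, with C7-N1 at 1.45 Å at the reactant end of the path. Next comes C7-N1 at 1.99 Å at the transition state; the forecast of 1.90 Å for C7-N1 was 0.09 Å too short, which counts as a hit.

What of the bond that receives it? The bond from C7 to C9 finishes as C7-C9 at 1.51 Å at the product end of the path. Against that end point stands C7-C9 at 2.41 Å at the transition state; the forecast of 2.20 Å for C7-C9 was 0.21 Å too short.

The remaining new bond, from N1 to C4, gives N1-C4 at 1.46 Å and N1-C4 at 1.39 Å at the product end of the path.

How far has each bond come? By bond order is meant the Wiberg bond order in the IAO basis, by charge the IAO charge, at B3LYP-D3(BJ)/def2-SVP. The calculation finds N1-C4 with a bond order of 0.93 at the transition state, C7-N1 with a bond order of 0.47 and C7-C9 with a bond order of 0.34. Beside them stands C9-C4 with a bond order of 1.13. N1-C4 has covered 82% of the way to its product bond order, C7-N1 has covered 54% of the way to its product bond order, and C7-C9 has covered 34% of the way to its product bond order. The three forming and breaking bonds have made 56% of their change in bond order on average; the blind forecast that the transition state would be central holds: this is a central transition state.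

Is there a resting point on the way? The path runs in two stages through a single transition state, with no minimum between them. Along the path N1-C4 changes before C7-C9.

How much charge has crossed between the partners? Partner A has given up 0.34 e of charge at the transition state, and partner B has taken up 0.34 e of charge at the transition state. On N1 the path opens with a charge of -0.19 e on N1 at the reactant end of the path, and next comes a charge of -0.05 e on N1 at the transition state. On C9 the path opens with a charge of 0.07 e on C9 at the reactant end of the path, and next comes a charge of -0.07 e on C9 at the transition state.

Which pairing of frontier orbitals lies closer? Partner A has the HOMO of partner A at -5.7 eV at B3LYP-D3(BJ)/def2-SVP, and partner B has the LUMO of partner B at -2.7 eV at B3LYP-D3(BJ)/def2-SVP. The gap from the HOMO of partner A to the LUMO of partner B at B3LYP-D3(BJ)/def2-SVP, 3.0 eV, is smaller than the gap from the HOMO of partner B to the LUMO of partner A at B3LYP-D3(BJ)/def2-SVP, 7.3 eV.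

What does it cost to bring the two partners into their transition-state shapes? The level is ωB97M-V/def2-TZVP//B3LYP-D3(BJ)/def2-SVP in the gas phase and the energies are given in electronic energy, unless something else is named; a barrier is counted from the separated molecules. The electronic distortion energy of partner A at B3LYP-D3(BJ)/def2-SVP in the gas phase, 50.3 kcal/mol, is smaller than that of partner B, 66.9 kcal/mol. The 50.3 kcal/mol of electronic energy to distort partner A, the 66.9 kcal/mol of electronic energy to distort partner B and the electronic interaction energy of -70.1 kcal/mol between them add up to the barrier of 47.1 kcal/mol in electronic energy above the separated molecules at B3LYP-D3(BJ)/def2-SVP in the gas phase.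

How high is the climb at the level of this text? The calculation arrives at a 49.6 kcal/mol barrier in electronic energy above the separated molecules at ωB97M-V/def2-TZVP//B3LYP-D3(BJ)/def2-SVP in the gas phase; the blind forecast of 40.0 kcal/mol for the barrier in electronic energy above the separated molecules at ωB97M-V/def2-TZVP//B3LYP-D3(BJ)/def2-SVP in the gas phase was 9.6 kcal/mol too low.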